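The methyl member is `[H]/N=[CH:2]\[C:6](=C)/[C:8](C)=[CH:4]\C`, and the hydrogen member is `[H]/N=[CH:2]\[C:6](=C)/[CH:8]=[CH:4]\C`. In both, the iminomethyl carbon C2 is attached to C6, which also carries a terminal methylene group. C6 is joined to C8, and C8 is doubly bonded to C4, which bears a methyl group of its own. The step moves C2 along this chain of three carbons: C6-C2 breaks and C2-C4 forms. In the drawn structures C8-C4 drops to a single bond and C6-C8 rises to a double bond, and the product of the methyl member, `[H]/N=[CH:2]\[C@@H:4](C)[C:8](C)=[C:6]=C`, has two cumulated double bonds meeting at C6. The four reacting atoms C2, C6, C8 and C4 form a ring of four at the transition state.

The one group that varies sits on C8. This atom neither gains nor gives up a bond to C2. It is the middle atom of the chain, the direct neighbour of both C6 and C4.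

From the structures alone, the forecaster reasoned that a methyl group on C8 lies close to the methylene group on C6 in the reactant. It reasoned that this closeness would lift the reactant of the methyl member somewhat and would ease as the framework twists toward the transition state. The forecaster argued that C8 becomes an end of the developing allene, and that an alkyl group there should stabilise it relative to hydrogen. It thought that the middle carbon of an allyl-like fragment would profit little from substitution, and that no strong electronic switch would come with the change. The methyl member was therefore expected to have the barrier of the two that lies below the other, by a small margin.

For everything that follows, energies are given in electronic energy at ωB97M-V/def2-TZVP//B3LYP-D3(BJ)/def2-SVP in the gas phase, unless something else is named, and a barrier is counted from the minimum at the reactant end of the path. On the order of the two members, the blind forecast that the methyl member would have the lower barrier holds: the barrier in electronic energy above the minimum at the reactant end of the path at ωB97M-V/def2-TZVP//B3LYP-D3(BJ)/def2-SVP in the gas phase for the methyl member, 91.4 kcal/mol, is lower than that for the hydrogen member, 94.2 kcal/mol. As the calculation has it, the barrier in electronic energy above the minimum at the reactant end of the path at ωB97M-V/def2-TZVP//B3LYP-D3(BJ)/def2-SVP in the gas phase of the methyl member lies 2.8 kcal/mol below that of the hydrogen member. The blind forecast of 1.5 kcal/mol for the gap by which the methyl member would lie below the other, both barriers taken in electronic energy above the minimum at the reactant end of the path at ωB97M-V/def2-TZVP//B3LYP-D3(BJ)/def2-SVP in the gas phase, came out 1.3 kcal/mol too small, which counts as a hit.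

The two transition states can then be looked at bond by bond; the bond orders are of Wiberg's kind, in the IAO basis and the charges are IAO charges, at B3LYP-D3(BJ)/def2-SVP. For the bond to C6 and the bond to C4, at the transition state of the methyl member, C6-C2 is further along than C2-C4, and at the transition state of the hydrogen member, C2-C4 is less advanced than C6-C2. Along the path, the transition state is central in both members. Set side by side, the two members are about the same in the share of its change in bond order that C2-C4 has made, the share of its change in bond order that C6-C2 has made, the charge on C2, the charge on C6 and the charge on C4, all at the transition state. At the far end of the step, the reaction energy in electronic energy between the minima at the two ends of the path at ωB97M-V/def2-TZVP//B3LYP-D3(BJ)/def2-SVP in the gas phase for the hydrogen member, 14.7 kcal/mol, and that for the methyl member, 13.9 kcal/mol, are about the same. With the geometry's own method the methyl member shows an 88.1 kcal/mol barrier in electronic energy above the minimum at the reactant end of the path at B3LYP-D3(BJ)/def2-SVP in the gas phase for the methyl member. The other reaction comes to a 90.6 kcal/mol barrier in electronic energy above the minimum at the reactant end of the path at B3LYP-D3(BJ)/def2-SVP in the gas phase for the hydrogen member.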